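`C[C:6](C)=[CH:1]/[N:9]=[C:5](\N)O`

What has to happen to the bonds? One bond is made: C5-C6 forms. No bond of the chain is cut. In the drawn structures C6-C1 drops to a single bond, C1-N9 rises to a double bond, and C5-N9 drops to a single bond. The reactant `C[C:6](C)=[CH:1]/[N:9]=[C:5](\N)O` is an open chain in which C6 carries two methyl groups and C5 carries an amino and a hydroxy group. The product `C[C:6]1(C)[CH:1]=[N:9][C:5]1(N)O` holds the same atoms, now closed through the new bond. At the saddle point the reacting atoms C5, C6, C1 and N9 form a ring of four atoms.

Where do the geometries come from? The saddle point and the minima on both sides of it were optimised at B3LYP-D3(BJ)/def2-SVP; every other level named below is a single point on those structures.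

What must be fixed before any energy is quoted? The convention: unless something else is named, an energy here is an electronic energy at B3LYP-D3(BJ)/def2-SVP in the gas phase, and a barrier is counted from the minimum at the reactant end of the path.

A sceptic then has three questions. What does the dispersion term do to the height of this barrier? What does the step to the other level do to it? And how high is the barrier at each of the three levels?

On the dispersion term the answer is this: at B3LYP-D3(BJ)/def2-SVP, in electronic energy, the D3(BJ) dispersion term moves the barrier, counted from the minimum at the reactant end of the path, by 0.8 kcal/mol, which counts as about the same.

Next comes the change of level, with the same structures kept: set against B3LYP-D3(BJ)/def2-SVP, M06-2X/def2-TZVP//B3LYP-D3(BJ)/def2-SVP raises the barrier, counted from the minimum at the reactant end of the path, by 2.2 kcal/mol, both in electronic energy in the gas phase.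

Only now the heights themselves, in the same order of levels. For the closure of the chain, with the saddle point and the minima on both sides kept as optimised at B3LYP-D3(BJ)/def2-SVP, the barrier in electronic energy above the minimum at the reactant end of the path in the gas phase comes to 50.4 kcal/mol at B3LYP-D3(BJ)/def2-SVP, 51.1 kcal/mol at B3LYP/def2-SVP and 52.6 kcal/mol at M06-2X/def2-TZVP.

How does the closed product lie against the open chain? At the geometry's own level the calculation finds a 20.0 kcal/mol reaction energy in electronic energy between the minima at the two ends of the path at B3LYP-D3(BJ)/def2-SVP in the gas phase. With the dispersion term left out the result is a 20.9 kcal/mol reaction energy in electronic energy between the minima at the two ends of the path at B3LYP/def2-SVP//B3LYP-D3(BJ)/def2-SVP in the gas phase. The third level yields a 17.7 kcal/mol reaction energy in electronic energy between the minima at the two ends of the path at M06-2X/def2-TZVP//B3LYP-D3(BJ)/def2-SVP in the gas phase.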